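`C[C:3](=[O:4])[O:2][C@H:6](C(F)(F)F)[CH3:7]>>C[C:3]([OH:4])=[O:2].FC(F)(F)[CH:6]=[CH2:7]`

`COC(=O)c1ccc([C@H:6]([CH3:7])[O:2][C:3](C)=[O:4])cc1>>COC(=O)c1ccc([CH:6]=[CH2:7])cc1.C[C:3](=[O:2])[OH:4]`

One class holds both reactions shown: taken from left to right as drawn, either one is an ester pyrolysis (syn elimination of an acid from a carboxylic or carbonic ester).

Both the trifluoromethyl member and the 4-(methoxycarbonyl)phenyl member have one acetate ester on the left-hand side and two molecules on the right-hand side: acetic acid and an alkene. In each ester, the carbonyl carbon C3 is bonded to O4 and to O2, and O2 links C3 to C6. C6 also carries the methyl carbon C7, and H7 is one of the hydrogens on C7. On the right-hand side, the former H7 is bonded to O4 in the acid, and C6 and C7 are the two carbons of the alkene. The new bond is O4-H7. The bonds H7-C7 and C6-O2 are gone. C7-C6 rises to a double bond, O2-C3 rises to a double bond, and C3-O4 drops to a single bond.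

The one group changed is the group on C6, a trifluoromethyl group in the trifluoromethyl member and a 4-(methoxycarbonyl)phenyl group in the 4-(methoxycarbonyl)phenyl member. On each side of each reaction it stands directly on C6, an atom whose bonds change: on the left-hand side C6 also bears O2, and on the right-hand side C6 is the alkene carbon that bears the group. In the 4-(methoxycarbonyl)phenyl member, a carbon of the six-membered ring is bonded to C6, and the methoxycarbonyl group stands on the ring carbon opposite, three ring bonds from that carbon.

Two reaction energies within 1.0 kcal/mol of each other are too close to call; otherwise the more negative one is named as the lower; neither the kind of energy nor the medium changes: each number is an electronic reaction energy in the gas phase; the structures of reactants and products were optimised once, at B3LYP-D3(BJ)/def2-SVP, and both levels use them; right-hand side less left-hand side, taken between the separate, relaxed molecules of the two sides: that is either member's reaction energy.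

Taken at B3LYP/def2-SVP, the reaction energy is 19.3 kcal/mol in the trifluoromethyl member's case and 14.2 kcal/mol in the 4-(methoxycarbonyl)phenyl member's: the 4-(methoxycarbonyl)phenyl member is lower in reaction energy by 5.1 kcal/mol.

At B3LYP-D3(BJ)/def2-SVP, 23.2 kcal/mol is computed as the reaction energy of the trifluoromethyl member, 19.0 kcal/mol as that of the 4-(methoxycarbonyl)phenyl member; the two differ by 4.2 kcal/mol, with the 4-(methoxycarbonyl)phenyl member the lower.

On paper, the 4-(methoxycarbonyl)phenyl member's reaction forwards and the trifluoromethyl member's backwards add up to an exchange, whose energy is the 4-(methoxycarbonyl)phenyl member's reaction energy less the trifluoromethyl member's.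

From B3LYP/def2-SVP to B3LYP-D3(BJ)/def2-SVP, +3.9 kcal/mol is the shift of the trifluoromethyl member's reaction energy and +4.8 kcal/mol that of the 4-(methoxycarbonyl)phenyl member's; the difference reads -5.1 kcal/mol at B3LYP/def2-SVP and -4.2 kcal/mol at B3LYP-D3(BJ)/def2-SVP and so changes by 0.9 kcal/mol.

Within the class (156 counted pairs from 168 reactions), a pair's difference changes by a median of 0.3 kcal/mol, against 4.5 kcal/mol for a reaction energy alone, both as sizes; in eight pairs out of ten the change is 1.0 kcal/mol or less; ranking is possible at B3LYP/def2-SVP for 85 pairs: at B3LYP-D3(BJ)/def2-SVP the ranking comes out the same in 77, opposite in none, too close to call in 8; that count includes this pair.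

Looking ahead to the next pair of this class, the difference at B3LYP-D3(BJ)/def2-SVP can be put equal to the one at B3LYP/def2-SVP, a rule that is off by 1.0 kcal/mol or less eight times out of ten; the ranking is kept in 77 of 85 ranked pairs; one reaction energy alone shifts by 4.5 kcal/mol in the median, at least double the 0.3 kcal/mol of a difference; the counts compare one setting with the other and give no verdict on either level.

Held against that rule, this pair's difference changes by 0.9 kcal/mol, within the rule's 1.0 kcal/mol; the 4-(methoxycarbonyl)phenyl member stays the lower member, at B3LYP/def2-SVP and at B3LYP-D3(BJ)/def2-SVP.

How often such an estimate holds was counted on some computed cases of the class; for further cases it may hold less often.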